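By how much does the barrier of this step differ between the two calculations, and what should I allow for on a next step of its kind?

Let us start from the drawing: `[O:5]=[CH2:7].[H]/N=[CH:9]\[O:4]C(C)=O>>[H]/N=[CH:9]\[O:5][CH2:7][O:4]C(C)=O`. This step is classed by the bonds that change in it: two carbon-oxygen bonds form, a carbon-oxygen bond breaks and a carbon-oxygen double bond becomes a single bond; the other members are steps that start from two molecules, taken from a public data set and computed anew, that share this pattern. The class takes in which changing bonds share an atom and leaves out all else in a structure; in size the members go up to 10 non-hydrogen atoms.

Look at what sits on the reacting atoms. C7 belongs to formaldehyde: it bears two hydrogens and a double bond to O5, and O5 bears nothing further. C9 belongs to the larger molecule: it bears one hydrogen, a double bond to a nitrogen that carries its own hydrogen, and a single bond to O4. O4 is the link between C9 and an acetyl group, a carbonyl carbon with a methyl group on it. Neither molecule carries a formal charge. Four atoms react, two from each molecule. C7-O4 forms and C9-O5 forms, C9-O4 breaks, and C7-O5 drops to a single bond. At the saddle point C7, O5, C9 and O4 make up a ring of four atoms. The product is one open chain: the new bonds place O5 between C9 and C7 and O4 between C7 and the acetyl group, with C7 now bearing two oxygens and two hydrogens, and C9 bearing O5 where it bore O4.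

On geometries from B3LYP-D3(BJ)/def2-SVP throughout: electronic energies in the gas phase, with barriers from the separated molecules. Between B3LYP-D3(BJ)/def2-SVP and ωB97M-V/def2-TZVP this step's barrier moves by +3.8 kcal/mol: from 45.0 kcal/mol to 48.8 kcal/mol. For that change the class's median is +2.9 kcal/mol over 102 steps computed alike; eight of ten lie between +1.4 kcal/mol and +4.6 kcal/mol; this step lies inside that span. For a next step of this class computed alike, add the class's median to its barrier at B3LYP-D3(BJ)/def2-SVP and allow 1.7 kcal/mol either way for the barrier at ωB97M-V/def2-TZVP: it held in eight of ten or more of these steps. Taken as it is, this step's barrier at B3LYP-D3(BJ)/def2-SVP misses the one at ωB97M-V/def2-TZVP by 3.8 kcal/mol; the class's median added gives a sum of 47.9 kcal/mol, 0.9 kcal/mol away: within the allowance. This step is one of the 102 steps counted.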